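`COC(=O)c1ccc([C@H:9]2[CH2:3][C:4](OC)=[N:8]2)cc1`

The bonds in question are C3-C9, C3-C4, N8-C9 and C4-N8, in the reaction drawn as `COC(=O)c1ccc([C@H:9]2[CH2:3][C:4](OC)=[N:8]2)cc1>>COC(=O)c1ccc(/[CH:9]=[N:8]\[C:4](OC)=[CH2:3])cc1`. The step drawn here, read from left to right, is a four-electron ring opening of a 1-azetine. The reactant, `COC(=O)c1ccc([C@H:9]2[CH2:3][C:4](OC)=[N:8]2)cc1`, holds a four-membered ring of three carbon atoms and one nitrogen atom, which runs C3, C4, N8, C9 and back to C3. C4 and N8 share the double bond of the ring, and C4 also bears a methoxy group. N8 carries nothing outside the ring. C3 is a methylene carbon, with two hydrogens and no other substituent, and it joins C4 to C9. C9 is a stereocentre, drawn with one defined configuration. It bears one hydrogen and a benzene ring, and that benzene ring carries a methyl ester group para to C9. C3-C9 breaks, and no bond forms between atoms that were unbonded in the reactant. C3-C4 rises to a double bond. N8-C9 rises to a double bond. C4-N8 drops to a single bond. The bonds of the methoxy group, the benzene ring and the ester group stand outside this list of changes. The product, `[CH2:3]=[C:4](/[N:8]=[CH:9]\c1ccc(C(=O)OC)cc1)OC`, is an open chain with its two new double bonds on either side of nitrogen: C3 is now a methylene end on C4, which retains its methoxy group, and C9 is now a trigonal carbon that retains its hydrogen and its benzene ring, with the stereocentre gone. The geometries come from B3LYP-D3(BJ)/def2-SVP; the barriers, electronic energies in the gas phase, count from the reactant at its lowest located minimum. This step's barrier is 37.6 kcal/mol at B3LYP/def2-SVP and 36.2 kcal/mol at B3LYP-D3(BJ)/def2-SVP: it moves by -1.4 kcal/mol. In its class, 328 steps computed alike, the same change comes to -0.3 kcal/mol in the median and to between -1.3 kcal/mol and +0.3 kcal/mol in eight of ten: this step lies under the lower end of that span. Between B3LYP/def2-SVP and B3LYP-D3(BJ)/def2-SVP the class's median move is small, -0.3 kcal/mol: on a next step of this class computed alike it is the allowance that counts: 1.0 kcal/mol around the barrier at B3LYP/def2-SVP with the median added, as in eight of ten or more of these steps. For this step the sum is 37.3 kcal/mol and the barrier at B3LYP-D3(BJ)/def2-SVP 36.2 kcal/mol: 1.1 kcal/mol apart, outside the allowance.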